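How does this four-membered ring come apart, and how high is the barrier on the way?

Start with the bonds that have to be made and broken in `CC[C@:3]1(c2cccc(C#N)c2)[CH2:7][C:8](=O)[O:1]1>>CC[C:3](c1cccc(C#N)c1)=[O:1].O=[C:8]=[CH2:7]`. Two bonds break, C7-C3 and O1-C8, and no bond forms between atoms that were apart. The reactant, `CC[C@:3]1(c2cccc(C#N)c2)[CH2:7][C:8](=O)[O:1]1`, is a four-membered lactone. Walk round the ring: O1 is joined to C3, C3 to C7, C7 to C8, and C8 back to O1. C3 carries an ethyl group and a phenyl ring with a cyano group meta to the attachment, C7 is a methylene carbon with two hydrogens, and C8 is the carbonyl carbon of the ester group. C7-C3 and O1-C8 share no atom, so the ring splits into two fragments. C3 and O1 make up one fragment, C7 and C8 the other.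

On one side, C3 keeps the ethyl group and the aryl ring, and C3-O1 rises to a double bond: the ring oxygen O1 is now the carbonyl oxygen of the ketone `CC[C:3](=[O:1])c1cccc(C#N)c1`. On the other side, C7 keeps its two hydrogens, C8 keeps its carbonyl oxygen, and C7-C8 rises to a double bond, which gives ketene, `[CH2:7]=[C:8]=O`. The valences balance at every ring atom: C3 trades its bond to C7 for a second bond to O1, O1 trades its bond to C8 for a second bond to C3, C8 trades its bond to O1 for a second bond to C7, and C7 trades its bond to C3 for a second bond to C8. C3 is a stereocentre in the reactant, with four different groups; in the ketone it has three neighbours and the stereocentre is gone. The cyano group and the ethyl group take part in none of these changes as drawn.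

What does it take to reach the saddle point between the lactone and the two fragments?

No structure was relaxed in a solvent: each number there rests on single points at the gas-phase geometries and is set against the gas phase; energies are electronic, at B3LYP-D3(BJ)/def2-SVP, the barrier counted from the minimum at the reactant end of the path; 0.5 kcal/mol or less counts as about the same. For this cleavage the calculation finds a barrier of 48.6 kcal/mol in the gas phase. For acetonitrile, the conductor-like model raises the barrier by 0.4 kcal/mol; SMD raises it by 0.7 kcal/mol: the first counts as about the same as in the gas phase. For toluene, the conductor-like model raises the barrier by 0.2 kcal/mol; SMD raises it by 0.6 kcal/mol: the first counts as about the same as in the gas phase. In the conductor-like model the barrier comes out about the same in acetonitrile and in toluene: 0.2 kcal/mol apart. By charge is meant the IAO charge. The labelled atoms are O1, C3, C7 and C8, the ring atoms of the lactone as drawn, and the bonds that change at them are C7-C3 and O1-C8, which break, and C7-C8 and C3-O1, each of which rises to a double bond. Signs aside, the labelled atoms bear 0.17 e more charge at the transition state than at the reactant end of the path. Of every 100 steps computed alike whose labelled atoms bear over 0.10 e more charge, signs aside, at the transition state, acetonitrile in the conductor-like model lowers the barrier in 62, leaves it about the same in 21 and raises it in 17: this step is one of the 21 with about the same barrier; in SMD acetonitrile raises this step's barrier.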